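`c1c(ccc(-c2nc(s[c:1]2[C:7]([NH:2][c:4]2[s:6]c3CCCCc3c2C#N)=[O:3])Nc2ccc(cc2)C)c1)C`

C7 holds O3 and, through C1, a thiazole ring; the ring carbon beside C1 bears a methylphenyl group, and the ring's other carbon carries an amino group with a second methylphenyl group. N2 holds H2 and C4 of a thiophene ring, with S6 on one side of C4 and a nitrile on the ring carbon at its other side, while a saturated carbon ring is fused to the far edge of the thiophene. The molecule is `c1c(ccc(-c2nc(s[c:1]2[C:7]([NH:2][c:4]2[s:6]c3CCCCc3c2C#N)=[O:3])Nc2ccc(cc2)C)c1)C`. No bond forms or breaks: this is a rotation around the bond from carbon to nitrogen in an N-aryl amide. The turning bond joins C7 to N2, and the two sets of groups ride on those atoms. Coordinates and energies were produced by OrbMol v2 (a neural network potential).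

The forecaster read C7-N2 as an amide bond with partial double character, the electrons on N2 feeding into the carbonyl of C7 and O3. With H2 on the side of O3, the start looked like the less favoured amide form, the thiophene on C4 pressed against the thiazole and its tolyl neighbour and forced out of conjugation. The end seemed the ordinary arrangement, able to lie almost flat with a friendly contact between S6 and O3, and the forecaster therefore called the step downhill. The barrier was judged lower than in a simple amide, as the electron-poor thiophene with its nitrile drew on N2 while the electron-rich aminothiazole donated into C7, both weakening the resonance. Counting from the strained start removed the energy gap between the forms and cut the estimate further. At the saddle the forecaster pictured the electrons on N2 standing at right angles to the carbonyl system, with C7-N2 stretching towards a single bond, though held short of it by the ring on N2 that could take up those electrons.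

The torsions about the axis come first. H2 and C4 trade places: H2 is on the side of O3 in the first minimum, C4 in the second minimum. At the saddle point the torsion O3-C7-N2-H2 comes to 71°; it is about 5° in the first minimum and about 170° in the second minimum. The torsion O3-C7-N2-C4 is about -175° in the first minimum, -61° in the transition structure and about 0° in the second minimum. At the transition state both groups on N2 lean toward O3, one on each face of the carbonyl plane. Only one of the two ways over the top was computed.

The bond lengths at the axis come next. C7-N2 is 1.38 Å in the first minimum, 1.47 Å in the transition state and 1.38 Å in the second minimum. On the axis at the saddle point the forecaster said 1.43 Å, which is 0.04 Å too short. At the transition state C7-O3 is 1.20 Å; it is 1.21 Å in the first minimum and 1.22 Å in the second minimum. In the first minimum C7-C1 is 1.49 Å, at the saddle point 1.45 Å, in the second minimum 1.47 Å.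

The geometry at N2 completes the picture. The total of the bond angles around N2 goes from 360° in the first minimum to about 340° in the transition structure and to 360° in the second minimum. The departure from flat about N2-C4 runs from about 30° in the first minimum to about 40° at the transition state and to about 0° in the second minimum. A turn about C1-C7 comes with the motion, and a turn about N2-C4 comes with the motion.

The zero is the first minimum, in gas-phase electronic energy. From the first minimum the molecule faces a climb of 8.9 kcal/mol to the saddle point. The path was traced from a single starting conformer. The profile also contains 13.1 kcal/mol for the reverse step. The potential was trained to match ωB97M-V/def2-TZVPD. On the barrier the forecaster named 12.0 kcal/mol, which is 3.1 kcal/mol too high. The second minimum sits 4.2 kcal/mol below the first. The guess for the end minus the start, -6.0 kcal/mol, came out 1.8 kcal/mol too low.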